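The bonds to be made and broken can be read from the reaction as drawn: `COC(=O)[N-:4][N+:2](C)=[CH2:6].C[Se][CH:9]=[CH2:3]>>COC(=O)[N:4]1[N:2](C)[CH2:6][C@@H:9]([Se]C)[CH2:3]1`. As drawn, from left to right, this step is a 1,3-dipolar cycloaddition of an azomethine imine to an alkene.

Two bonds form, C6-C9 and N4-C3, and no pair of atoms loses its connection altogether. C6-N2 drops to a single bond, and C9-C3 drops to a single bond. The left side holds two separate molecules. One is overall neutral but carries two formal charges: N2 is positive and doubly bonded to the methylene carbon C6, while N4 is negative and bears the methoxycarbonyl group. The other is an alkene with a methylseleno group on C9, and its terminal carbon C3 is a methylene end. The right side holds one molecule, a saturated five-membered ring in the sequence N4, N2, C6, C9, C3. Neither nitrogen carries a formal charge there. The new bonds set the connectivity of the ring: the carbon bearing the methylseleno group is joined to C6, and the methylene end is joined to the nitrogen bearing the methoxycarbonyl group. C9 is a stereocentre in the product, and the drawing gives it one defined configuration.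

A reaction energy here is the product side's energy less the reactant side's, taken between the separate, relaxed molecules of the two sides; energies, geometries and harmonic frequencies alike come from B3LYP-D3(BJ)/def2-SVP, gas phase; in this class two molecules become one; 298.15 K, every species an ideal gas at 1 atm. For this step the calculation gives a reaction energy of -48.3 kcal/mol in electronic energy and of -30.8 kcal/mol in free energy: its correction is +17.5 kcal/mol. +13.7 kcal/mol is the entropy term by itself: two freely moving molecules have become one, which trades translation and rotation for vibration; zero-point energy and thermal enthalpy make up the other +3.8 kcal/mol of the correction. Across all classes, over 22,021 computed steps in which two molecules become one (none larger than 28 non-hydrogen atoms), around a median of +18.1 kcal/mol, four in five of the corrections lie from +16.1 kcal/mol to +19.7 kcal/mol; without a class to go by, the estimate is the electronic reaction energy plus 18.1 kcal/mol, give or take 2.0 kcal/mol. That margin comes from the classes counted, most of them cycloadditions, and does not hold for every class: many steps that join two molecules add only about 15 kcal/mol. Set apart as this class, 238 counted steps show a median correction of +18.7 kcal/mol, with +17.7 kcal/mol to +19.7 kcal/mol for four in five; this step lies under that range. For a further step of the class: add 18.7 kcal/mol to its electronic reaction energy to obtain the one in free energy; margin 1.0 kcal/mol, as far as that range reaches from the median; neither margin says how accurate a reaction energy is at this level: each measures the spread of the correction. On this step the coarser rule gives -30.2 kcal/mol against -30.8 kcal/mol computed: 0.6 kcal/mol apart, inside the coarser rule's margin of 2.0 kcal/mol. The class's rule on this step: -48.3 kcal/mol plus 18.7 kcal/mol gives -29.6 kcal/mol, 1.2 kcal/mol from the computed -30.8 kcal/mol, outside the class's margin of 1.0 kcal/mol; of the two the rule by the count of molecules lands nearer.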